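Notes to self on the diazo and alkyne step.

Groups first, straight from the drawing of `CN(C)C(=O)[CH:6]=[N+:9]=[N-:5].CC(=O)[C:4]#[CH:1]>>CC(=O)[C:4]1=[CH:1][N:5]=[N:9][C@@H:6]1C(=O)N(C)C`: C6 carries one hydrogen and a dimethylamide group, attached through the amide carbonyl carbon, and C6 is double-bonded to N9. N9 bears the formal plus charge and N5, at the end of the chain, bears the formal minus charge. The other partner is a terminal alkyne: C1 carries one hydrogen, C4 carries an acetyl group, and C4-C1 is the triple bond. So the diazo unit has two ends, C6 and N5, and the triple bond has two ends, C4 and C1.

Which end meets which? The product says it: C6 is bonded to C4, the carbon with the acetyl group, and N5 is bonded to C1, the carbon with the hydrogen. Walk around the product ring: C4, C1, N5, N9, C6, and back to C4, five ring atoms. Nothing leaves; every atom of both partners is still there.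

Two bonds form, C6-C4 and N5-C1, and no bond breaks as drawn. C6-N9 drops to a single bond and C4-C1 drops to a double bond, while N9-N5 is drawn double on both sides. C6 keeps its hydrogen and its amide group, now with four single bonds, and is a stereocentre in the product. C4 keeps the acetyl group, C1 keeps its hydrogen, and the formal charges on N9 and N5 are gone.

At the saddle point the reacting atoms, C6, C4, C1, N5 and N9, form a ring of five atoms. How high is the barrier to get there?

Energies are electronic, at B3LYP-D3(BJ)/def2-SVP; the barrier is counted from the complex of the two partners; each number in a solvent rests on single points at the gas-phase geometries and is set against the gas phase; 0.5 kcal/mol or less counts as about the same. The calculation finds a barrier of 19.7 kcal/mol in the gas phase for this step. In acetonitrile the conductor-like model lowers the barrier by 0.7 kcal/mol and SMD lowers it by 1.0 kcal/mol. In toluene the conductor-like model lowers the barrier by 0.4 kcal/mol and SMD lowers it by 0.6 kcal/mol: the first counts as about the same as in the gas phase. Acetonitrile and toluene leave the barrier about where the other does, 0.3 kcal/mol apart, both in the conductor-like model. By charge is meant the IAO charge. The labelled atoms are C6, the diazo carbon with the dimethylamide group, N9 and N5, the two diazo nitrogens, and C4 and C1, the alkyne carbons; at them C6-C4 and N5-C1 form, C6-N9 drops to a single bond and C4-C1 drops to a double bond. Signs aside, the labelled atoms bear 0.22 e less charge at the transition state than at the reactant end of the path. In every 100 steps computed alike whose labelled atoms bear over 0.10 e less charge, signs aside, at the transition state, acetonitrile in the conductor-like model lowers the barrier in 31, raises it in 33 and leaves it about the same in 36: this step belongs to the 31 with the lower barrier; in SMD acetonitrile lowers this step's barrier.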